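`Fc1cc(F)cc(/[CH:5]=[CH:8]/[CH2:6][B:3](Cl)Cl)c1`

Notes on this shift. B3-C5 has to form and B3-C6 has to break, in `Fc1cc(F)cc(/[CH:5]=[CH:8]/[CH2:6][B:3](Cl)Cl)c1>>Fc1cc(F)cc([C@H:5]([CH:8]=[CH2:6])[B:3](Cl)Cl)c1`.

The step drawn here, read from left to right, is a 1,3-borotropic shift of an allylboron compound.

Left side: B3 carries two chlorine atoms and sits on the methylene carbon C6. C6 is bonded to C8, C8 is double-bonded to C5, and C5 holds the aryl ring. The ring carbon bonded to C5 has fluorine at both its meta positions.

Right side: B3 keeps both chlorine atoms and now sits on C5. C5 holds four different groups: the ring, B3, C8 and one hydrogen. It is a stereocentre, drawn as one enantiomer. C8 is double-bonded to C6, which is now a methylene end.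

So the three-carbon chain C5, C8, C6 stays in one piece, and B3 changes from one end of it to the other. C6-C8 rises to a double bond and C8-C5 drops to a single bond. Count the hydrogens: C6 has two on both sides, and C8 and C5 have one each on both sides, so no hydrogen changes place. No bond to the ring or to chlorine forms or breaks as drawn, and B3 has three bonds on each side, two to chlorine and one to carbon. The two sides are isomers.

Two conventions for these notes. Bond orders are Wiberg bond orders in the IAO basis. What follows is electronic energy at B3LYP-D3(BJ)/def2-SVP in the gas phase wherever nothing else is named, with each barrier counted from the minimum at the reactant end of the path.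

Look at B3 and the two carbons C5 and C6. 2% into the stretch of the path in which the bonds change, the electronic energy at B3LYP-D3(BJ)/def2-SVP in the gas phase stands at 10.2 kcal/mol above the minimum at the reactant end of the path; B3-C5 is 2.58 Å long (bond order 0.10), B3-C6 is 1.58 Å long (0.95).

C8 is the atom between them, shared by C6-C8 and C8-C5.

Where does the transition state lie? The transition state lies at 57% of the stretch of the path in which the bonds change.

How high does it stand? The calculation gives a barrier in electronic energy above the minimum at the reactant end of the path at B3LYP-D3(BJ)/def2-SVP in the gas phase that comes to 26.2 kcal/mol. Beside that barrier stands a barrier in electronic energy above the minimum at the reactant end of the path at ωB97M-V/def2-TZVP//B3LYP-D3(BJ)/def2-SVP in the gas phase that comes to 22.6 kcal/mol.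

How much of the change in bond order has been made at that saddle point? The two forming and breaking bonds have made 56% of their change in bond order at the transition state, on average: by that measure (under 40% early, over 60% late) it is central; where it lies on the way, in per cent of the stretch, is another measure. Along the path the bonds change in one stage.

Now B3-C5 and B3-C6 again. 74% into the stretch of the path in which the bonds change, the electronic energy at B3LYP-D3(BJ)/def2-SVP in the gas phase stands at 22.5 kcal/mol above the minimum at the reactant end of the path; B3-C5 is 1.63 Å long (bond order 0.81), B3-C6 is 2.20 Å long (0.28). The point at 74% of that stretch is not the path's end: its energy stands 16.3 kcal/mol above the minimum at the product end of the path. The step as drawn carries a 6.2 kcal/mol reaction energy in electronic energy between the minima at the two ends of the path at B3LYP-D3(BJ)/def2-SVP in the gas phase.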